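Which bonds have to be made and broken in `C[N-:8][N+:7]#[C:4]C(F)(F)F.C[C@@H](C(F)(F)F)[CH:3]=[O:2]>>C[C@@H](C(F)(F)F)[C@@H:3]1[N:8](C)[N:7]=[C:4](C(F)(F)F)[O:2]1`, and what does the drawing place at the reacting atoms? The step drawn here, read from left to right, is a 1,3-dipolar cycloaddition of a nitrile imine to a carbonyl group. Two bonds form: C4-O2 and N8-C3. No bond breaks as drawn; C4-N7 drops to a double bond and O2-C3 drops to a single bond. The molecule on the left, `C[N-:8][N+:7]#[C:4]C(F)(F)F`, is the nitrile imine: an open chain of C4, N7 and N8, with a triple bond from C4 to N7, a formal positive charge on N7 and a formal negative charge on N8. Its partner, `C[C@@H](C(F)(F)F)[CH:3]=[O:2]`, is an aldehyde whose carbonyl group is C3 double-bonded to O2. The product, `C[C@@H](C(F)(F)F)[C@@H:3]1[N:8](C)[N:7]=[C:4](C(F)(F)F)[O:2]1`, is one neutral molecule with no formal charge on N7 or N8. It holds a five-membered ring of O2, C3, N8, N7 and C4, with two nitrogen atoms and one oxygen atom among the five. A trifluoromethyl group sits at C4, and a methyl group sits at N8. C3 bears the aldehyde hydrogen. The carbon substituent on C3 is a stereocentre carrying a methyl group and a trifluoromethyl group. C3 has no stereo mark in the aldehyde and is a stereocentre of its own in the product, drawn as one configuration. A reaction energy here is the product side's energy less the reactant side's, taken between the separate, relaxed molecules of the two sides; everything here is at B3LYP-D3(BJ)/def2-SVP in the gas phase, the geometries and harmonic frequencies too; the class is one in which two molecules become one; each species counts as an ideal gas at 1 atm, 298.15 K. In electronic energy the reaction energy is -53.9 kcal/mol, in free energy -33.6 kcal/mol: this step's correction comes to +20.3 kcal/mol. By itself the entropy term is +16.9 kcal/mol: of two molecules' translation and rotation only one molecule's is left in the product; the remaining +3.4 kcal/mol of the correction comes from zero-point energy and thermal enthalpy. Whatever the class, over 22,021 computed steps in which two molecules become one, the largest with 28 non-hydrogen atoms, the median correction is +18.1 kcal/mol, four in five from +16.1 kcal/mol to +19.7 kcal/mol; so a step of no known class is estimated by its electronic reaction energy plus 18.1 kcal/mol, with 2.0 kcal/mol as the margin. That count is mostly of cycloadditions, though, and a whole class of any kind can lie outside its margin, often at about 15 kcal/mol. In this class by itself 67 steps are counted: a median correction of +19.0 kcal/mol, with four in five from +17.7 kcal/mol to +20.1 kcal/mol; this step lies over that range. The finer rule puts the reaction energy in free energy of a further step of the class at its electronic reaction energy plus 19.0 kcal/mol, margin 1.3 kcal/mol, as far as that range reaches from the median; what the margin covers is the correction's spread, not the error of a reaction energy. The coarser rule, worked on this step, gives -35.8 kcal/mol where the calculation has -33.6 kcal/mol: 2.2 kcal/mol apart, outside the coarser rule's margin of 2.0 kcal/mol. By the class's rule the estimate is -53.9 kcal/mol plus 19.0 kcal/mol, or -34.9 kcal/mol: a gap of 1.3 kcal/mol to the computed -33.6 kcal/mol, inside that rule's margin of 1.3 kcal/mol; the nearer estimate is the class's; a step beyond the end of the class's range that lies nearer the median can still lie inside the class's margin, which is that range's longer side.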